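`CC[CH:5]=[N+:7]=[N-:9].COC[C:4]#[CH:1]>>CC[C@H:5]1[N:7]=[N:9][CH:1]=[C:4]1COC`

`c1ccc([CH:5]=[N+:7]=[N-:9])cc1.COC[C:4]#[CH:1]>>COC[C:4]1=[CH:1][N:9]=[N:7][C@H:5]1c1ccccc1`

The two reactions drawn here belong to one class: read from left to right, each is a 1,3-dipolar cycloaddition of a diazo compound to an alkyne.

What stays the same in both reactions is the alkyne, methyl propargyl ether: C1 is its terminal carbon and carries a hydrogen, and C4 is the inner alkyne carbon and carries the methoxymethyl group. The diazo unit is shared as well, a chain of C5, N7 and N9, with the formal plus charge on N7 in the middle and the formal minus charge on N9 at the end. In the ethyl member and the phenyl member alike, two bonds form, C5-C4 and N9-C1, and no bond breaks outright. C5-N7 drops to a single bond, and the C4-C1 triple bond is drawn as a double bond in the product. The one group that is changed sits directly on C5, an atom that takes on a new bond: the ethyl member has an ethyl group there, the phenyl member a phenyl ring. Each product is a five-membered ring of C5, N7, N9, C1 and C4, with a nitrogen-nitrogen double bond between N7 and N9. C5 is the one saturated ring carbon, and the methoxymethyl group stays on C4.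

Both members' barriers are counted from the separated molecules; a gap is called only where it is larger than 1.0 kcal/mol; the numbers compared are electronic energies in the gas phase; each structure is the one optimised at B3LYP-D3(BJ)/def2-SVP, whatever the level of its energy. At B3LYP-D3(BJ)/def2-SVP the calculation gives 10.3 kcal/mol for the ethyl member and 8.8 kcal/mol for the phenyl member, a gap of 1.5 kcal/mol with the phenyl member as the lower. The ethyl member comes to a barrier of 12.5 kcal/mol at B3LYP-D3(BJ)/def2-TZVP, the phenyl member to one of 12.4 kcal/mol, a gap of 0.1 kcal/mol: too close to call. From B3LYP-D3(BJ)/def2-SVP to B3LYP-D3(BJ)/def2-TZVP the ethyl member's barrier moves by +2.2 kcal/mol and the phenyl member's by +3.6 kcal/mol: the gap (the phenyl member's barrier less the ethyl member's) goes from -1.5 kcal/mol to -0.1 kcal/mol and so moves by 1.4 kcal/mol. Among 407 counted pairs that 380 reactions of the class form, 2.5 kcal/mol is the median size of a barrier's move and 0.4 kcal/mol that of a gap's; eight of ten gaps move by 1.0 kcal/mol or less; 282 of the pairs have a gap that is called at B3LYP-D3(BJ)/def2-SVP: at B3LYP-D3(BJ)/def2-TZVP the order is kept in 247 of these, turned round in 1 and too close to call in 34; this pair is one of those counted. Turning to a further pair of the class, carry the gap over from B3LYP-D3(BJ)/def2-SVP to B3LYP-D3(BJ)/def2-TZVP unchanged and allow 1.0 kcal/mol, which covers eight cases of ten; the barriers themselves move at least twice as far: 2.5 kcal/mol in the median against 0.4 kcal/mol; how true either level is lies outside these numbers. Worked on this pair: a move of 1.4 kcal/mol, beyond the allowance of 1.0 kcal/mol; the pair's order, called at B3LYP-D3(BJ)/def2-SVP, comes too close to call at B3LYP-D3(BJ)/def2-TZVP.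

How often such an estimate holds was counted on some computed cases of the class; for further cases it may hold less often.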